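On the board we have `CO[C:1]1=[CH:6][CH:3]=[CH:4]C1.FC(F)[CH:9]=[O:5]>>CO[C@:1]12C[C@H:4]([CH:3]=[CH:6]1)[C@@H:9](C(F)F)[O:5]2`. We begin with what the drawing itself tells us. C1 carries the methoxy group, and the methylene of the ring of five carbons links C1 to C4. C6, C3 and C4 each carry one hydrogen. On the other partner, C9 carries the difluoromethyl group and one hydrogen, and O5 is doubly bonded to C9. Two bonds form, C4-C9 and C1-O5. In the drawn product, C9-O5 drops to a single bond, C4-C3 and C6-C1 drop to single bonds, and C3-C6 rises to a double bond.

As drawn, from left to right, this step is a hetero-Diels-Alder reaction of a diene with a heterodienophile.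

The saddle point of this step is exo, with the difluoromethyl group as reference group, and the reacting atoms there form a ring of six atoms. We have that saddle point and the minima on both sides optimised at B3LYP-D3(BJ)/def2-SVP; every other level on our board is a single point on those geometries. Two questions stand open. What does going to each of the other levels do to the barrier? And how high is the barrier at each of them?

For all that comes now, energies are given in electronic energy at B3LYP-D3(BJ)/def2-SVP in the gas phase and a barrier is counted from the separated molecules, unless something else is named.

We take the shifts one functional after another, and begin with the three single points that share a functional. First, in electronic energy in the gas phase, the change from B3LYP-D3(BJ)/def2-SVP to M06-2X/6-31G(d)//B3LYP-D3(BJ)/def2-SVP raises the barrier, counted from the separated molecules, by 1.4 kcal/mol. Next, in electronic energy in the gas phase, the change from B3LYP-D3(BJ)/def2-SVP to M06-2X/6-311+G(d,p)//B3LYP-D3(BJ)/def2-SVP raises the barrier, counted from the separated molecules, by 3.1 kcal/mol. Then, in electronic energy in the gas phase, the change from B3LYP-D3(BJ)/def2-SVP to M06-2X/def2-TZVP//B3LYP-D3(BJ)/def2-SVP raises the barrier, counted from the separated molecules, by 4.8 kcal/mol.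

Now we turn to the two single points with the other functional. Here, in electronic energy in the gas phase, the change from B3LYP-D3(BJ)/def2-SVP to ωB97X-D/def2-SVP//B3LYP-D3(BJ)/def2-SVP raises the barrier, counted from the separated molecules, by 2.6 kcal/mol. And for the last of them, in electronic energy in the gas phase, the change from B3LYP-D3(BJ)/def2-SVP to ωB97X-D/6-311+G(d,p)//B3LYP-D3(BJ)/def2-SVP raises the barrier, counted from the separated molecules, by 4.2 kcal/mol.

With the shifts on the board, we write down the barriers themselves, in the same order of levels. Our starting point in the calculation is a barrier of 3.9 kcal/mol at B3LYP-D3(BJ)/def2-SVP in the gas phase, in electronic energy, above the separated molecules. The first group of single points opens with a barrier of 5.3 kcal/mol at M06-2X/6-31G(d)//B3LYP-D3(BJ)/def2-SVP in the gas phase, in electronic energy, above the separated molecules. Beside it we write a barrier of 7.0 kcal/mol at M06-2X/6-311+G(d,p)//B3LYP-D3(BJ)/def2-SVP in the gas phase, in electronic energy, above the separated molecules. That group closes with a barrier of 8.7 kcal/mol at M06-2X/def2-TZVP//B3LYP-D3(BJ)/def2-SVP in the gas phase, in electronic energy, above the separated molecules. The second group has a barrier of 6.5 kcal/mol at ωB97X-D/def2-SVP//B3LYP-D3(BJ)/def2-SVP in the gas phase, in electronic energy, above the separated molecules. Its other entry is a barrier of 8.1 kcal/mol at ωB97X-D/6-311+G(d,p)//B3LYP-D3(BJ)/def2-SVP in the gas phase, in electronic energy, above the separated molecules.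

One question remains, and it concerns the other end of the path. Where does the product `CO[C@@]12C=C[C@@H](C1)[C@@H](C(F)F)O2` lie, level by level, against the two separate reactants?

We begin once more with the level of the geometries, which has a reaction energy of -18.9 kcal/mol at B3LYP-D3(BJ)/def2-SVP in the gas phase, in electronic energy, between the separate, relaxed molecules of the two sides. The first group of single points opens with a reaction energy of -26.3 kcal/mol at M06-2X/6-31G(d)//B3LYP-D3(BJ)/def2-SVP in the gas phase, in electronic energy, between the separate, relaxed molecules of the two sides. Beside it we write a reaction energy of -21.5 kcal/mol at M06-2X/6-311+G(d,p)//B3LYP-D3(BJ)/def2-SVP in the gas phase, in electronic energy, between the separate, relaxed molecules of the two sides. That group closes with a reaction energy of -19.7 kcal/mol at M06-2X/def2-TZVP//B3LYP-D3(BJ)/def2-SVP in the gas phase, in electronic energy, between the separate, relaxed molecules of the two sides. In the second group the calculation has a reaction energy of -23.6 kcal/mol at ωB97X-D/def2-SVP//B3LYP-D3(BJ)/def2-SVP in the gas phase, in electronic energy, between the separate, relaxed molecules of the two sides. Its other entry is a reaction energy of -18.5 kcal/mol at ωB97X-D/6-311+G(d,p)//B3LYP-D3(BJ)/def2-SVP in the gas phase, in electronic energy, between the separate, relaxed molecules of the two sides.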